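`C[N:4]([C:1](C(F)F)=[O:5])[Si:2](C)(C)C>>C/[N:4]=[C:1](\C(F)F)[O:5][Si:2](C)(C)C`

`CC[C:1](=[O:5])[N:4](C)[Si:2](C)(C)C>>CC/[C:1]([O:5][Si:2](C)(C)C)=[N:4]\C`

The two reactions drawn here belong to one class: read from left to right, each is a 1,3-shift of a silyl group from nitrogen to oxygen.

The reacting core is the same in both reactions. Each starting molecule is an amide: C1 is double-bonded to O5 and single-bonded to N4, and N4 carries a methyl group and a trimethylsilyl group, attached through Si2. In the difluoromethyl member and in the ethyl member alike, the Si2-O5 bond forms and the Si2-N4 bond breaks. In the same step, the N4-C1 bond rises to a double bond and the C1-O5 bond drops to a single bond. The methyl group on N4 and the three methyl groups on Si2 stay in place as drawn.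

The one group that is changed stands on C1: a difluoromethyl group in the difluoromethyl member, an ethyl group in the ethyl member. C1 keeps the same three neighbours from reactant to product. It is bonded directly to N4 and to O5, the two atoms between which Si2 changes partner, and the changed group therefore sits next to both of them. Each product is a silyl imidate: O5 links C1 to Si2, and N4, still bearing its methyl group, is double-bonded to C1.

For either member a barrier is the height above the reactant at its lowest located minimum; which barrier is the lower is said only for gaps over 1.0 kcal/mol; electronic energy and the gas phase apply to every barrier here; no structure is optimised anew for either level: the geometries are those of B3LYP-D3(BJ)/def2-SVP.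

The barriers at B3LYP-D3(BJ)/def2-SVP are 20.5 kcal/mol for the difluoromethyl member and 18.3 kcal/mol for the ethyl member: the two lie 2.2 kcal/mol apart, and the ethyl member has the lower barrier.

For the difluoromethyl member the barrier at B3LYP-D3(BJ)/def2-TZVP is 20.1 kcal/mol, for the ethyl member it is 17.7 kcal/mol, a gap of 2.4 kcal/mol with the ethyl member as the lower.

The change from B3LYP-D3(BJ)/def2-SVP to B3LYP-D3(BJ)/def2-TZVP moves the difluoromethyl member's barrier by -0.4 kcal/mol and the ethyl member's by -0.6 kcal/mol; the ethyl member's barrier less the difluoromethyl member's makes a gap of -2.2 kcal/mol before the change and of -2.4 kcal/mol after, a move of 0.2 kcal/mol.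

For the 244 pairs counted in this class, which 171 reactions make up, the same change of level moves a barrier by 0.5 kcal/mol in the median and a pair's gap by 0.2 kcal/mol, sizes without sign; eight of ten gaps move by 0.4 kcal/mol or less; where the gap is called at B3LYP-D3(BJ)/def2-SVP, in 162 pairs, the order holds at B3LYP-D3(BJ)/def2-TZVP in 150, turns in none and is too close to call in 12; the count takes in this pair too.

When a further pair of the class is taken up, the gap at B3LYP-D3(BJ)/def2-TZVP is estimated as the gap at B3LYP-D3(BJ)/def2-SVP, plus or minus 0.4 kcal/mol in eight cases of ten; a single barrier is another matter: its median move, 0.5 kcal/mol, is at least twice the gap's, 0.2 kcal/mol; these numbers leave aside how near either level comes to the truth.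

This pair's own move of the gap, 0.2 kcal/mol, lies within the 0.4 kcal/mol that covers eight cases of ten; and the order stands: the lower barrier is the ethyl member's at B3LYP-D3(BJ)/def2-SVP and at B3LYP-D3(BJ)/def2-TZVP.

How often such an estimate holds was counted on some computed cases of the class; for further cases it may hold less often.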